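`CC(=O)[C:8]([CH:5]=[CH2:1])=[CH2:2].c1cc(C[CH:7]=[O:9])co1`

Start with the ring of six reacting atoms at the saddle point, C1, C5, C8, C2, O9 and C7, in this step: `CC(=O)[C:8]([CH:5]=[CH2:1])=[CH2:2].c1cc(C[CH:7]=[O:9])co1>>CC(=O)[C:8]1=[CH:5][CH2:1][C@H:7](Cc2ccoc2)[O:9][CH2:2]1`. The step drawn here, read from left to right, is a hetero-Diels-Alder reaction of a diene with a heterodienophile.

Now read the drawing with me. On the left you have a chain of four carbons, C1, C5, C8 and C2, with double bonds at C1-C5 and C8-C2 and an acetyl group on C8. The other molecule carries a carbon-oxygen double bond, C7-O9, and C7 is tied through a methylene group to a furan ring. What has to happen? Two bonds form: C1-C7 and C2-O9. C1-C5 drops to a single bond, C8-C2 drops to a single bond, C7-O9 drops to a single bond, and C5-C8 rises to a double bond. On the right you find a six-membered ring with one oxygen in it, the acetyl group on C8 and the furan side chain on C7.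

Where do the geometries come from? The saddle point and the minima on both sides were optimised at B3LYP-D3(BJ)/def2-SVP, and that is the geometry's own level. ωB97M-V/def2-TZVP and ωB97X-D/6-311+G(d,p) are single points on those geometries. That leaves you two questions: what does going to each single-point level do to the barrier, and how high is the barrier at each level? Unless the sentence names something else, read every energy as electronic energy at B3LYP-D3(BJ)/def2-SVP in the gas phase and every barrier as measured from the separated molecules. The transition state computed for this step is the exo one.

Begin with the shifts, taking the levels in the order you just met them. With B3LYP-D3(BJ)/def2-SVP as the reference, ωB97M-V/def2-TZVP//B3LYP-D3(BJ)/def2-SVP gives a barrier, counted from the separated molecules, that is 5.1 kcal/mol higher, in electronic energy in the gas phase. For the second single-point level, with B3LYP-D3(BJ)/def2-SVP as the reference, ωB97X-D/6-311+G(d,p)//B3LYP-D3(BJ)/def2-SVP gives a barrier, counted from the separated molecules, that is 4.5 kcal/mol higher, in electronic energy in the gas phase.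

And the barriers themselves? In the calculation, one set of structures, the saddle point and the minima on both sides as optimised at B3LYP-D3(BJ)/def2-SVP, gives a barrier in electronic energy above the separated molecules in the gas phase of 14.6 kcal/mol at B3LYP-D3(BJ)/def2-SVP, 19.7 kcal/mol at ωB97M-V/def2-TZVP and 19.1 kcal/mol at ωB97X-D/6-311+G(d,p).

What lies between the two sides of the drawing? The calculation gives a reaction energy that comes to -32.4 kcal/mol in electronic energy between the separate, relaxed molecules of the two sides at B3LYP-D3(BJ)/def2-SVP in the gas phase. Next comes a reaction energy that comes to -33.7 kcal/mol in electronic energy between the separate, relaxed molecules of the two sides at ωB97M-V/def2-TZVP//B3LYP-D3(BJ)/def2-SVP in the gas phase. Then you have a reaction energy that comes to -34.1 kcal/mol in electronic energy between the separate, relaxed molecules of the two sides at ωB97X-D/6-311+G(d,p)//B3LYP-D3(BJ)/def2-SVP in the gas phase.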